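How high is the barrier of this step, when one saddle point can be quoted as several different numbers?

Let us begin with the drawing: `COC[NH2+:3][BH3-:7].CC/[CH:9]=[N:2]/C>>COC[NH:3][BH2:7].CC[CH2:9][NH:2]C`. N3 bears the methoxymethyl group, B7 and two hydrogens, one of them H3, and it is drawn with a positive charge. B7 bears three hydrogens, one of them H7, and it is drawn with a negative charge. On the other partner, C9 bears an ethyl group and one hydrogen, while N2 bears a methyl group.

The step drawn here, read from left to right, is a transfer of two hydrogens from an amine borane to an imine.

In the same step H3-N2 and H7-C9 form, H3-N3 and B7-H7 break, and C9-N2 drops to a single bond.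

What might one foresee from these structures alone? The forecaster reasoned that hydridic H7 and protic H3 would move in one cyclic arrangement with no charge separated. The oxygen of the methoxymethyl group should make H3 somewhat more acidic and should help the transfer a little. The forecaster expected a clearly downhill reaction because imine reduction should be strongly exothermic, while loss of hydrogen from the amine borane should be roughly thermoneutral.

Now we need a convention: unless something else is named, an energy here is an electronic energy at ωB97M-V/def2-TZVP on geometries from B3LYP-D3(BJ)/def2-SVP in the gas phase and a barrier is counted from the separated molecules. For the bare electronic energy, the calculation gives a 13.8 kcal/mol barrier at ωB97M-V/def2-TZVP//B3LYP-D3(BJ)/def2-SVP in the gas phase, in electronic energy, above the separated molecules. The blind forecast of 24.0 kcal/mol for the barrier in electronic energy above the separated molecules at ωB97M-V/def2-TZVP//B3LYP-D3(BJ)/def2-SVP in the gas phase lies 10.2 kcal/mol over the calculated value.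

Now let us climb the ladder of energies, keeping the same saddle point and the same zero. The next rung holds a 12.3 kcal/mol barrier at ωB97M-V/def2-TZVP//B3LYP-D3(BJ)/def2-SVP in the gas phase, in electronic energy with zero-point energy, above the separated molecules.

The enthalpy of activation is the enthalpy of the saddle point minus that of the starting point, so it includes vibrational, rotational and translational energy and the pressure-volume term. That rung holds an 11.4 kcal/mol barrier at ωB97M-V/def2-TZVP//B3LYP-D3(BJ)/def2-SVP in the gas phase, in enthalpy, above the separated molecules.

Free energy comes next, with a 25.3 kcal/mol barrier at ωB97M-V/def2-TZVP//B3LYP-D3(BJ)/def2-SVP in the gas phase, in free energy (harmonic, 1 atm), above the separated molecules. The treatment of the low modes brings a 25.7 kcal/mol barrier at ωB97M-V/def2-TZVP//B3LYP-D3(BJ)/def2-SVP in the gas phase, in free energy (low modes after Grimme, 1 atm), above the separated molecules. Then there is the standard state, where the harmonic treatment has a 23.4 kcal/mol barrier at ωB97M-V/def2-TZVP//B3LYP-D3(BJ)/def2-SVP in the gas phase, in free energy (harmonic, 1 M), above the separated molecules. The low-mode treatment has a 23.8 kcal/mol barrier at ωB97M-V/def2-TZVP//B3LYP-D3(BJ)/def2-SVP in the gas phase, in free energy (low modes after Grimme, 1 M), above the separated molecules.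

Where does the count start? The two partners can also form a complex, a minimum of its own at the reactant end of the path. From there the calculation has a 24.0 kcal/mol barrier at ωB97M-V/def2-TZVP//B3LYP-D3(BJ)/def2-SVP in the gas phase, in electronic energy, above the complex of the two partners. The same complex serves as the zero for a 23.8 kcal/mol barrier at ωB97M-V/def2-TZVP//B3LYP-D3(BJ)/def2-SVP in the gas phase, in free energy (harmonic, 1 M), above the complex of the two partners. Counted from the complex of the two partners the barrier in electronic energy at B3LYP-D3(BJ)/def2-SVP in the gas phase is 13.9 kcal/mol higher than counted from the separated molecules. One caution: in a basis of this size each partner borrows the other's basis functions once the two are close, which lowers the complex and the transition state by a few kcal/mol against the separated molecules (basis-set superposition).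

Where does the step lead? The path ends with a -19.8 kcal/mol reaction energy at B3LYP-D3(BJ)/def2-SVP in the gas phase, in electronic energy, between the minima at the two ends of the path. The calculation also has a -21.0 kcal/mol reaction energy at ωB97M-V/def2-TZVP//B3LYP-D3(BJ)/def2-SVP in the gas phase, in electronic energy, between the minima at the two ends of the path. The step comes to a -25.8 kcal/mol reaction energy at ωB97M-V/def2-TZVP//B3LYP-D3(BJ)/def2-SVP in the gas phase, in electronic energy, between the separate, relaxed molecules of the two sides. The blind forecast of -21.0 kcal/mol for the reaction energy in electronic energy between the separate, relaxed molecules of the two sides at ωB97M-V/def2-TZVP//B3LYP-D3(BJ)/def2-SVP in the gas phase lies 4.8 kcal/mol over the calculated value.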